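Exam question: along what path does the step `COC(=O)[C:9](C)=[N+:7]=[N-:1].N#C[C:5]#[CH:4]>>COC(=O)[C@@:9]1(C)[N:7]=[N:1][C:5](C#N)=[CH:4]1` run, and how high is its barrier?

The reacting atoms form a ring of five: C9, N7 and N1 from `COC(=O)[C:9](C)=[N+:7]=[N-:1]`, C5 and C4 from `[CH:4]#[C:5]C#N`. Read around the ring, the atoms stand in the order C9, N7, N1, C5, C4, and C4 links back to C9. As drawn, from left to right, this step is a 1,3-dipolar cycloaddition of a diazo compound to an alkyne.

The drawn structures settle which bonds are at stake. In the first partner, C9 carries the methyl group and the ester group and is joined to N7, and N1 is the terminal nitrogen, with a formal plus charge on N7 and a formal minus charge on N1. In the second partner, C4 carries the hydrogen and C5 carries the cyano group, and the two carbons share a triple bond. Two bonds form, C9-C4 and N1-C5, and these close the ring of `COC(=O)[C@:9]1(C)[CH:4]=[C:5](C#N)[N:1]=[N:7]1`. In that drawn ring, C9-N7 is a single bond, while C4-C5 and N7-N1 are double bonds, and the formal charges are gone. C9 is now a ring carbon with four single bonds. The ester group, the methyl group and the cyano group stay as drawn on both sides.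

The structures leave three matters open: the height of the barrier, the place of the transition state on the path, and the order of the two new bonds.

Energies are given in electronic energy at B3LYP-D3(BJ)/def2-SVP in the gas phase, unless something else is named, and a barrier is counted from the complex of the two partners. Throughout, the bond orders are of Wiberg's kind, in the IAO basis.

The atoms to watch are C9 and C4 on one side of the ring, N1 and C5 on the other. 3% into the stretch of the path in which the bonds change, the electronic energy at B3LYP-D3(BJ)/def2-SVP in the gas phase stands at 10.5 kcal/mol above the complex of the two partners; C9-C4 is 2.51 Å long (bond order 0.08), N1-C5 is 2.74 Å long (0.04).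

Where on the path does the transition state lie? The transition state comes at 32% of the stretch of the path in which the bonds change, and judged by how far the bond changes have come, the transition state is early.

How high is the barrier at that point? The calculation finds a 17.9 kcal/mol barrier in electronic energy above the complex of the two partners at B3LYP-D3(BJ)/def2-SVP in the gas phase. Beside it stands a 19.0 kcal/mol barrier in electronic energy above the complex of the two partners at ωB97M-V/def2-TZVP//B3LYP-D3(BJ)/def2-SVP in the gas phase.

Do C9-C4 and N1-C5 change together, or one after the other? Along the path N1-C5 lags behind C9-C4. C9-C4 reaches half of its change at 40% of the stretch of the path in which the bonds change, and N1-C5 reaches half of its change at 61% of that stretch.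

The atoms to read once more are C9, C4, N1 and C5. 100% into the stretch of the path in which the bonds change, the electronic energy at B3LYP-D3(BJ)/def2-SVP in the gas phase stands at 30.0 kcal/mol below the complex of the two partners; C9-C4 is 1.52 Å long (bond order 0.98), N1-C5 is 1.54 Å long (0.98). The point at 100% of that stretch is not the path's end: its energy stands 5.2 kcal/mol above the minimum at the product end of the path. The whole step has a reaction energy in electronic energy between the minima at the two ends of the path at B3LYP-D3(BJ)/def2-SVP in the gas phase that comes to -35.2 kcal/mol. B3LYP-D3(BJ)/def2-SVP puts this step's reaction energy too high: on the same geometries ωB97M-V/def2-TZVP gives -42.7 kcal/mol.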